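Exam question: in the step below, what is each molecule, which bonds are new and which are gone, and what correction links the step's two sides? The step as drawn is `Fc1c(F)c(F)c(-c2cc[n:2]cc2)c(F)c1F.C[C:5](=[O:6])[O:9][OH:3]>>Fc1c(F)c(F)c(-c2cc[n+:2]([O-:3])cc2)c(F)c1F.C[C:5]([OH:6])=[O:9]`, and at its reacting atoms a pentafluorophenyl group sits on the ring carbon opposite the nitrogen N2, while the oxygen O3 stands in a peroxy chain, bonded to O9 and to H3, with O9 attached to the acetyl carbon C5, which also carries the carbonyl oxygen O6. The step drawn here, read from left to right, is an oxidation of a pyridine at nitrogen to its N-oxide by a peracid. On the reactant side, `Fc1c(F)c(F)c(-c2cc[n:2]cc2)c(F)c1F` is the pyridine, with N2 drawn neutral, and `C[C:5](=[O:6])[O:9][OH:3]` is peracetic acid, whose hydroxyl hydrogen is H3. On the product side, `Fc1c(F)c(F)c(-c2cc[n+:2]([O-:3])cc2)c(F)c1F` is the oxide of that pyridine, with a formal plus charge on N2 and a formal minus charge on O3, and `C[C:5]([OH:6])=[O:9]` is acetic acid. Two bonds are new on the product side: N2-O3 forms between the ring nitrogen and the peroxy oxygen, and H3-O6 forms at the former carbonyl oxygen. Two bonds are gone: O3-H3 breaks and O3-O9 breaks. O9-C5 rises to a double bond, so O9 becomes the carbonyl oxygen of acetic acid, and C5-O6 drops to a single bond, so O6 becomes its hydroxyl oxygen. Energies, geometries and harmonic frequencies alike come from B3LYP-D3(BJ)/def2-SVP, gas phase; both reaction energies are taken between the separate, relaxed molecules of the two sides, the reactant side's energy being taken off the product side's; throughout this class two molecules become two others. This step's reaction energy: -26.7 kcal/mol in electronic energy, -26.1 kcal/mol with zero-point energy; the correction is +0.6 kcal/mol. Zero-point energy is what vibrations hold even at absolute zero: the correction is the product side's zero-point energy less the reactant side's. Leaving the class aside and counting all 2,071 computed steps in which two molecules become two others, none larger than 23 non-hydrogen atoms, around a median of +1.2 kcal/mol, four in five of the corrections lie from -0.2 kcal/mol to +1.8 kcal/mol; for a similar step of a class not counted here: add 1.2 kcal/mol to its electronic reaction energy; margin 1.4 kcal/mol. A step run backwards has the opposite correction, though, so that estimate holds only for steps like those counted. Narrowed to this class (58 counted steps) the median correction is +0.6 kcal/mol and four in five fall between +0.5 kcal/mol and +0.7 kcal/mol; this step's own correction lies inside that range. With the class known, add 0.6 kcal/mol to a further step's electronic reaction energy to get the one with zero-point energy, with a margin of 0.1 kcal/mol, as far as that range reaches from the median; it is the correction's spread that the margin measures: how accurate the reaction energy is at this level is another matter. The coarser rule, worked on this step, gives -25.5 kcal/mol where the calculation has -26.1 kcal/mol: 0.6 kcal/mol apart, inside the coarser rule's margin of 1.4 kcal/mol. With the class's median, -26.7 kcal/mol plus 0.6 kcal/mol, the estimate for this step, -26.1 kcal/mol, meets the computed value to the tenth; on this step the class's rule is the closer of the two.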